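Notes to self on this step: `CCCC[N:3](C)C.C[CH2:5][Cl:6]>>CCCC[N+:3](C)(C)[CH2:5]C.[Cl-:6]`.

The forecaster thought that the lone pair on N3 would reach C5 from the back side and push chloride out in a single step.

As drawn, from left to right, this step is a Menshutkin reaction (an amine with an alkyl halide).

Partner A is `CCCC[N:3](C)C`, which bears N3, and partner B is `C[CH2:5][Cl:6]`, which bears C5 and Cl6. Reading the drawing: N3 carries a butyl group and two methyl groups, and C5 is the methylene carbon of the ethyl group, bonded to Cl6 and to a methyl group. N3-C5 forms and C5-Cl6 breaks. Neither partner carries a formal charge on the left, and no ring appears on either side. On the right, N3 has four carbon neighbours and a formal positive charge, and Cl6 stands alone as chloride.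

The forecaster reasoned that a nitrogen with one long chain and two methyl groups would be a good nucleophile. It thought that the butyl chain would be too remote to do much. The forecaster judged that the primary carbon C5 would be easy to reach, and it expected the methyl neighbour to slow things only slightly. Chloride should be a fair leaving group and no more, so the forecaster expected a barrier that was not low. C5-Cl6 should be stretched clearly past its normal length at the saddle point, while N3-C5 should still be long next to its final value. The forecaster reasoned that the medium would stabilise the developing charges, and it concluded that the transition state would be central.

On to the calculation, beginning with the two separate molecules. The frontier orbitals come first. Partner A brings the HOMO of partner A at -5.7 eV at B3LYP-D3(BJ)/ma-def2-SVP (with p functions on hydrogen), and partner B brings the LUMO of partner B at 0.1 eV at B3LYP-D3(BJ)/ma-def2-SVP (with p functions on hydrogen). For the opposite pairing, the two remaining orbitals are the HOMO of partner B at -8.3 eV at B3LYP-D3(BJ)/ma-def2-SVP (with p functions on hydrogen) and the LUMO of partner A at 0.3 eV at B3LYP-D3(BJ)/ma-def2-SVP (with p functions on hydrogen). The gap from the HOMO of partner A to the LUMO of partner B at B3LYP-D3(BJ)/ma-def2-SVP (with p functions on hydrogen), 5.8 eV, is smaller than the gap from the HOMO of partner B to the LUMO of partner A at B3LYP-D3(BJ)/ma-def2-SVP (with p functions on hydrogen), 8.6 eV.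

Next comes the saddle point itself. The calculation locates it with a single imaginary frequency of 416i cm-1, and the path runs in one stage. N3-C5 makes up 50% of the stretching of the two forming and breaking bonds in the imaginary mode, and C5-Cl6 makes up 50% of the stretching of the two forming and breaking bonds in the imaginary mode. The three reacting atoms N3, C5 and Cl6 span an angle N3-C5-Cl6 of 159° at the transition state.

How high is the climb? Ground rules for every energy: the level is ωB97M-V/def2-TZVP//B3LYP-D3(BJ)/ma-def2-SVP (with p functions on hydrogen) in a conductor-like polarizable continuum model of acetonitrile and the energies are given in electronic energy, unless something else is named; a barrier is counted from the complex of the two partners; the geometries were optimised in that medium too. The calculation gives a barrier in electronic energy above the complex of the two partners at ωB97M-V/def2-TZVP//B3LYP-D3(BJ)/ma-def2-SVP (with p functions on hydrogen) in a conductor-like polarizable continuum model of acetonitrile that comes to 16.0 kcal/mol. The blind forecast of 23.0 kcal/mol for the barrier in electronic energy above the complex of the two partners at ωB97M-V/def2-TZVP//B3LYP-D3(BJ)/ma-def2-SVP (with p functions on hydrogen) in a conductor-like polarizable continuum model of acetonitrile was 7.0 kcal/mol too high. The same path carries a -24.5 kcal/mol reaction energy in electronic energy between the minima at the two ends of the path at ωB97M-V/def2-TZVP//B3LYP-D3(BJ)/ma-def2-SVP (with p functions on hydrogen) in a conductor-like polarizable continuum model of acetonitrile.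

How long are the two bonds at the top of that climb? For the bond that breaks, the optimised structures have C5-Cl6 measuring 1.85 Å at the reactant end of the path and C5-Cl6 measuring 2.29 Å at the transition state. The forecast of 2.32 Å for C5-Cl6 was 0.03 Å too long, which counts as a hit. The bond that forms comes with N3-C5 measuring 1.53 Å at the product end of the path and N3-C5 measuring 2.34 Å at the transition state. The forecast of 2.10 Å for N3-C5 was 0.24 Å too short.

Two more questions remain, on charge and on bonding, and they need a convention. Bond orders are Wiberg bond orders in the IAO basis and charges are IAO charges, at B3LYP-D3(BJ)/ma-def2-SVP (with p functions on hydrogen).

Where does the charge go? On the amine side, the calculation sets a charge of -0.25 e on N3 at the reactant end of the path beside a charge of -0.16 e on N3 at the transition state. The attacked carbon shows a charge of -0.18 e on C5 at the reactant end of the path and a charge of -0.06 e on C5 at the transition state. For the chlorine the pair is a charge of -0.21 e on Cl6 at the reactant end of the path and a charge of -0.61 e on Cl6 at the transition state. Counted by molecule, partner A has given up 0.23 e of charge at the transition state, and partner B has taken up 0.23 e of charge at the transition state.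

How far have the two bonds come? The saddle point has an N3-C5 bond order of 0.27 at the transition state and a C5-Cl6 bond order of 0.50. N3-C5 has covered 29% of the way to its product bond order, and C5-Cl6 has covered 47% of the way to its product bond order. The pair has a synchronicity of 0.76 at the transition state. The two forming and breaking bonds have made 38% of their change in bond order on average at the transition state.

The blind forecast that the transition state would be central does not hold: the saddle point is early.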